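`COB(OC)[C@@H]1[C@@H](C)[C@@H:2]2[N:5]=[N:6][C@H:9]1[CH:3]=[N:7]2`

Your bonds to break are C9-N6 and N5-C2, and you read them off this reaction: `COB(OC)[C@@H]1[C@@H](C)[C@@H:2]2[N:5]=[N:6][C@H:9]1[CH:3]=[N:7]2>>COB(OC)[C@@H]1[C@@H](C)[CH:2]=[N:7][CH:3]=[CH:9]1.[N:6]#[N:5]`. As drawn, from left to right, this step is a retro-Diels-Alder loss of dinitrogen from the bicyclic adduct of an azine and an alkene. What is the reactant? It is a bicycle with C2 and C9 as bridgeheads, each bearing one hydrogen, and three bridges of two atoms between them. One bridge is the nitrogen pair, N5 on C2 and N6 on C9, joined by a double bond. The second is C3 on C9 and N7 on C2, with N7-C3 drawn double. The third is a pair of saturated carbons: the one on C9 carries a dimethoxyboryl group, boron with two methoxy groups, and the one on C2 carries a methyl group. What is new once C9-N6 and N5-C2 are gone? N5 and N6 leave as dinitrogen, `[N:6]#[N:5]`, and the N6-N5 bond is now triple. The other product, `COB(OC)[C@H]1[CH:9]=[CH:3][N:7]=[CH:2][C@@H]1C`, is a six-membered ring holding N7. In it C9-C3 rises to a double bond, with one hydrogen left on C9, C2-N7 rises to a double bond, with one hydrogen left on C2, and N7-C3 drops to a single bond. Electronic energies in the gas phase, barriers from the reactant at its lowest located minimum; both levels on geometries from B3LYP-D3(BJ)/def2-SVP. 8.3 kcal/mol at B3LYP/def2-SVP, 8.4 kcal/mol at B3LYP-D3(BJ)/def2-SVP: this step's barrier moves by +0.1 kcal/mol between the two. Over 376 steps of the class, computed alike, that change has a median of +0.3 kcal/mol; its middle eight tenths run from +0.1 kcal/mol to +0.6 kcal/mol: this step lies at the lower edge of that span. A small median move, +0.3 kcal/mol: the allowance is what to mind; what carries over to a next step computed alike is the barrier at B3LYP/def2-SVP plus the class's median, with an allowance of 0.3 kcal/mol, as an estimate of the barrier at B3LYP-D3(BJ)/def2-SVP: eight of ten or more of the counted steps lay inside. Left as it stands, this step's 8.3 kcal/mol at B3LYP/def2-SVP lies 0.1 kcal/mol from its barrier at B3LYP-D3(BJ)/def2-SVP; the class's median added gives a sum of 8.6 kcal/mol, 0.2 kcal/mol away: within the allowance; for this one step adding the median widens the miss. This step is itself among the 376 steps counted.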